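Start with the drawing, and look at what sits on the atoms that react: `COC(=O)c1ccc(-[c:6]2[n:5][n:10][cH:8][n:2][n:11]2)cc1.[CH:3]#[CH:4]>>COC(=O)c1ccc([C@:6]23[N:5]=[N:10][C@H:8]([N:2]=[N:11]2)[CH:4]=[CH:3]3)cc1`. As drawn, from left to right, this step is a Diels-Alder reaction of an azine with an alkyne.

What do you find on the azine? Its six-membered ring holds four nitrogens and two carbons, and you read it round as C6, N5, N10, C8, N2, N11. C6 carries a benzene ring, and that benzene ring has a methyl ester group para to its link with C6. C8 carries a hydrogen. The four nitrogens bear no substituent.

And on the alkyne? C3 and C4 each carry one hydrogen. The two ends of the alkyne are alike as drawn, so the labels alone tell them apart.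

Which bonds form? Two of them: C6-C3 forms at the ring carbon with the benzene ring, and C8-C4 forms at the ring carbon with the hydrogen.

What becomes of the bonds already there? C3-C4 drops from a triple to a double bond. C6-N5, C6-N11, N10-C8 and N2-C8 drop to single bonds. N5-N10 and N11-N2 rise to double bonds.

What does that make of the product? C6 has four neighbours: the benzene ring, N5, N11 and C3. C8 has the hydrogen, N10, N2 and C4. These two carbons are joined by three bridges of two atoms each, two of nitrogens and one of carbons.

The structures are the gas-phase ones throughout, and a solvent model is laid on them in single-point calculations; the zero of every barrier is the separated molecules; barriers are told in electronic energy, at B3LYP-D3(BJ)/def2-SVP. For this step the calculation gives a barrier of 14.1 kcal/mol in a conductor-like polarizable continuum model of acetonitrile and of 15.6 kcal/mol in the SMD (solvation model based on density) continuum model of acetonitrile, a shift of +1.5 kcal/mol with the change of model. Among the steps counted for the class, 182 in all, eight of ten shifts lie from +1.3 kcal/mol to +2.3 kcal/mol, around a median of +1.8 kcal/mol; this step is one of the counted; it lies within that span. When a further step of the class is taken up, add 1.8 kcal/mol to its barrier in the conductor-like model of acetonitrile to estimate the one in the SMD model of acetonitrile, in most cases within 0.5 kcal/mol, the span's greatest distance from the median; no error of a continuum model is in that margin, only the spread of the shift. On the present step 14.1 kcal/mol plus 1.8 kcal/mol comes out at 15.9 kcal/mol, and the calculation in the SMD model of acetonitrile has 15.6 kcal/mol, so that 0.3 kcal/mol lies between the two, inside the margin; without the 1.8 kcal/mol of the rule the gap is 1.5 kcal/mol.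

How often such an estimate holds was counted on some computed cases of the class; for further cases it may hold less often.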